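`c1ccc([C:2]#[N+:7][N-:9][C:5](C2CC2)=[CH2:1])cc1`

Phenyl on C2, cyclopropyl on C5, and a bare methylene at C1, tied to C5 by a double bond: those are the groups at the reacting atoms in `c1ccc([C:2]#[N+:7][N-:9][C:5](C2CC2)=[CH2:1])cc1>>c1ccc([C:2]2=[N:7][N:9]=[C:5](C3CC3)[CH2:1]2)cc1`. Neither nitrogen carries a substituent or a hydrogen. C2 has just two neighbours, the phenyl carbon and N7. C5 has three: N9, C1 and the cyclopropyl carbon. The reactant is an open chain and neutral overall. C2 is triple-bonded to N7, N7 is singly bonded to N9, and N9 is singly bonded to C5. The formal charges are a plus on N7 and a minus on N9. C2 and C1 are the two ends of the chain. C2-C1 forms between those ends and closes the ring. Around the chain the drawn bonds shift: C2-N7 drops from a triple to a double bond, N9-C5 rises to a double bond, and C5-C1 drops to a single bond, while both formal charges disappear. The product is an uncharged ring of five atoms, with the old methylene end as its one saturated ring member.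

This reaction's class has a card (the numbers of one class's reactions, counted together), which rests on 34 reactions of our own computing; each is, as drawn, a 1,5-electrocyclisation of an N-vinyl nitrile imine; all of them start from an N-vinyl nitrile imine with phenyl on the nitrile carbon and a group on the vinyl carbon that bears nitrogen. All energies here are electronic, at ωB97M-V/def2-TZVP//B3LYP-D3(BJ)/def2-SVP in the gas phase, and a barrier is measured from the minimum at the reactant end of the path. Half of the card's barriers lie under 13.3 kcal/mol, half over it; the middle eight tenths reach from 11.8 kcal/mol to 14.4 kcal/mol. With each member left out in turn, the median of the others misses its barrier by 0.8 kcal/mol on the mean and comes within two kcal/mol for 91% of them. Made without this reaction, the estimate is 13.3 kcal/mol. 13.1 kcal/mol is the barrier from this reaction's own calculation. Of the card's barriers eight in ten fill a range, and this one lies inside it. The estimate stands 0.2 kcal/mol too high, which is smaller than the 0.8 kcal/mol that the card errs by on the mean. At the saddle point, for C2-C1 eight of ten of the card's reactions have 2.39 Å to 2.45 Å, the card estimates 2.42 Å, and the calculation gives 2.41 Å.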